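`C[C:4]([CH:5]=[CH2:9])=[CH2:7].O=C[C:3](Br)=[CH2:6]`

On seeing the structures, the forecaster thought of a ring closure in which the diene adds across the substituted alkene. The drawn structures fix the bookkeeping. C9-C3 and C7-C6 are the new bonds, and they close the cyclohexene ring of the product `C[C:4]1=[CH:5][CH2:9][C@@:3](Br)(C=O)[CH2:6][CH2:7]1`. C5-C4 rises to a double bond. C9-C5, C4-C7 and C3-C6 each go over into single bonds of the ring. C4 bears the methyl group, C3 bears the bromine atom and the aldehyde group, and C6 is a plain methylene end.

The forecaster reasoned that the methyl group on C4 pushes electron density toward the ends of the diene. It reasoned that the aldehyde group and the bromine atom pull density out of the alkene, so that the two molecules should be well suited to each other. A barrier of middling height for neutral molecules without a solvent was therefore expected. The forecaster argued that C6 is the most electron-poor and most open end of the alkene, so that C7-C6 should be the shorter of the two new contacts at the saddle point. The forecaster judged that C3 is on its way to a quaternary centre, so that C9-C3 should remain clearly longer there. With both contacts still long and the diene only slightly bent, the transition state was expected to lie early on the path, which the forecaster thought suited to a ring closure that should release energy.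

Now to the calculation. For the naming of the two molecules, partner A is `[CH2:9]=[CH:5][C:4](=[CH2:7])C`, which bears C4, C5, C7 and C9, and partner B is `[CH2:6]=[C:3](Br)C=O`, which bears C3 and C6. At the saddle point the reacting atoms form a ring of six atoms, in the exo arrangement, and the vibrational analysis has a single imaginary frequency of 475i cm-1. The geometry comes next, starting at the substituted carbon of partner B. The optimised structure has C9-C3 measuring 2.72 Å at the transition state. On this contact, the forecast of 2.65 Å for C9-C3 was 0.07 Å too short, which counts as a hit. At the methylene end the same structure shows C7-C6 measuring 2.01 Å. The forecast of 2.10 Å for C7-C6 was 0.09 Å too long, which counts as a hit. Both contacts end at ordinary single-bond distances, with C9-C3 measuring 1.54 Å at the product end of the path and C7-C6 measuring 1.54 Å.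

How far have the bonds come at this geometry? A convention is needed for that: by bond order is meant the Wiberg bond order in the IAO basis, by charge the IAO charge, at B3LYP-D3(BJ)/def2-SVP. In these terms C9-C3 stands at 17% of its change in bond order at the transition state, and C7-C6 stands at 48% of its change in bond order. The motion along the imaginary mode is shared out between them as follows: of the stretching of the two forming bonds in the imaginary mode, C7-C6 makes up 88%. The bonds of the old framework give C4-C7 with a bond order of 1.41 at the transition state and C3-C6 with a bond order of 1.42, beside C9-C5 with a bond order of 1.65 and C5-C4 with a bond order of 1.29. Electron density has also moved between the molecules, since partner A has given up 0.19 e of charge at the transition state. Among the frontier orbitals of the separate molecules, the gap from the HOMO of partner B to the LUMO of partner A at B3LYP-D3(BJ)/def2-SVP, 6.7 eV, is larger than the gap from the HOMO of partner A to the LUMO of partner B at B3LYP-D3(BJ)/def2-SVP, 4.0 eV. For the two new bonds as a pair, on average the two forming bonds stand at 32% of their change in bond order at the transition state. As to where the saddle point lies on the path, the blind forecast that the transition state would be early holds: the saddle point is early.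

The energies remain, and they too need a convention: unless something else is named, an energy here is an electronic energy at PBE0-D3(BJ)/def2-SVP on geometries from B3LYP-D3(BJ)/def2-SVP in the gas phase, and a barrier is counted from the separated molecules. The ring closure comes with a -59.6 kcal/mol reaction energy in electronic energy between the separate, relaxed molecules of the two sides at PBE0-D3(BJ)/def2-SVP//B3LYP-D3(BJ)/def2-SVP in the gas phase. The climb can be split into the cost of bending each molecule and what the bent molecules get back from each other: the 17.0 kcal/mol of electronic energy to distort partner A, the 10.4 kcal/mol of electronic energy to distort partner B and the electronic interaction energy of -19.1 kcal/mol between them add up to the barrier of 8.3 kcal/mol in electronic energy above the separated molecules at B3LYP-D3(BJ)/def2-SVP in the gas phase. The single-point energies on the same geometries yield a barrier in electronic energy above the separated molecules at PBE0-D3(BJ)/def2-SVP//B3LYP-D3(BJ)/def2-SVP in the gas phase that comes to 6.5 kcal/mol. Regarding this height, the blind forecast of 16.0 kcal/mol for the barrier in electronic energy above the separated molecules at PBE0-D3(BJ)/def2-SVP//B3LYP-D3(BJ)/def2-SVP in the gas phase was 9.5 kcal/mol too high. With the geometries unchanged, a better level, ωB97M-V/def2-TZVP, gives this step a barrier of 16.4 kcal/mol and a reaction energy of -49.9 kcal/mol.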